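`[H]/N=[C:1](\[NH:4][C:2]#N)[NH:7]N`

Start with what hangs on C1 in `[H]/N=[C:1](\[NH:4][C:2]#N)[NH:7]N`. This carbon carries three nitrogens: a doubly bonded imine nitrogen with its hydrogen, then N4 and N7. N4 bears the cyano group, whose carbon is C2. N7 bears a terminal amino group, and that makes a hydrazine unit sitting directly on C1. The chain C2, N4, C1, N7 holds all the atoms that react. The reaction as drawn is `[H]/N=[C:1](\[NH:4][C:2]#N)[NH:7]N>>N#[C:2][NH:7]N.N=[C:1]=[NH:4]`.

Read the two sides of the arrow as you would any scheme on a whiteboard. The cyano group leaves N4 and ends up on N7, which gives `N#[C:2][NH:7]N`, and the rest of the molecule comes off as `N=[C:1]=[NH:4]`. No heavy atom is lost: one molecule simply comes apart into two. N7-C2 forms, N4-C2 breaks, N7-C1 breaks, and N4-C1 rises to a double bond. The imine nitrogen stays on C1 on both sides of the arrow, and the terminal amino group stays on N7. At the transition state the reacting atoms form a ring of four atoms. So how does a cyano group get from one nitrogen to its neighbour across C1, and what does the trip cost?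

A forecaster looked at the drawing alone and pictured a handover of the cyano group. It reasoned that N7 should be a good nucleophile and that the nitrile carbon C2 should be a good electrophile. The forecaster expected N7 to reach for C2 and expected N4-C2 to stretch as that contact built. It argued that N4 could push its lone pair into C1 and expel N7 only once the cyano group had gone, so N4-C2 should change before N7-C1. The forecaster expected two phases on the path: a cyano transfer and then a collapse at C1 to the carbodiimide. It judged that a four-membered migration splitting one molecule apart would be a costly step. The forecaster reasoned that bond breaking would dominate and that the products would have less conjugation to stabilize them, so the transition state should come late.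

Now to the calculation, which needs two conventions. For the energies, unless something else is named, an energy here is an electronic energy at B3LYP-D3(BJ)/def2-SVP in the gas phase, and a barrier is counted from the minimum at the reactant end of the path. The bond orders are of Wiberg's kind, in the IAO basis.

On the way up, look at the gap between N7 and C2, and at the two bonds that must break. 26% into the stretch of the path in which the bonds change, the electronic energy at B3LYP-D3(BJ)/def2-SVP in the gas phase stands at 32.2 kcal/mol above the minimum at the reactant end of the path; N7-C2 is 1.96 Å long (bond order 0.21), N4-C2 is 1.40 Å long (1.05), N7-C1 is 1.44 Å long (0.94).

Next comes the top of the climb, the saddle point with its ring of four atoms. Where along the path does it sit? The transition state lies at 54% of the stretch of the path in which the bonds change. The blind forecast that the transition state would be late does not hold: judged by how far the bond changes have come, the transition state is central.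

How high is that top? The calculation gives a barrier of 58.5 kcal/mol in electronic energy above the minimum at the reactant end of the path at B3LYP-D3(BJ)/def2-SVP in the gas phase. Beside it stands a barrier of 57.6 kcal/mol in electronic energy above the minimum at the reactant end of the path at ωB97M-V/def2-TZVP//B3LYP-D3(BJ)/def2-SVP in the gas phase. On the height, the blind forecast of 45.0 kcal/mol for the barrier in electronic energy above the minimum at the reactant end of the path at B3LYP-D3(BJ)/def2-SVP in the gas phase was 13.5 kcal/mol too low.

Now compare the three bonds at the saddle point, one pair at a time. At the transition state, N7-C2 and N4-C2 are about equally far along. At the transition state, N7-C2 is further along than N7-C1. N4-C2 is further along than N7-C1 at the transition state.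

Do the bonds change together or one after the other? A handy mark for each bond is where it stands in its own change. N7-C2 reaches half of its change at 41% of the stretch of the path in which the bonds change; N4-C2 reaches half of its change at 47% of that stretch; N7-C1 reaches half of its change at 77% of that stretch. Along the path N7-C2 changes before N7-C1. For the two bonds that break, the blind forecast that N4-C2 would change before N7-C1 along the path holds: along the path N7-C1 lags behind N4-C2. The forecast that the path would run in two stages does not hold: the path has a single stage.

One more stop lies at the close of the bond changes, and the same three bonds are the ones to read there. 99% into the stretch of the path in which the bonds change, the electronic energy at B3LYP-D3(BJ)/def2-SVP in the gas phase stands at 40.3 kcal/mol above the minimum at the reactant end of the path; N7-C2 is 1.34 Å long (bond order 1.16), N4-C2 is 2.79 Å long (0.01), N7-C1 is 2.19 Å long (0.13). At 99% of that stretch the path is not yet at its end: the energy there lies 27.5 kcal/mol above the minimum at the product end of the path. The step as a whole carries a reaction energy of 12.8 kcal/mol in electronic energy between the minima at the two ends of the path at B3LYP-D3(BJ)/def2-SVP in the gas phase.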